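Which bonds have to be made and broken in `C[Si](C)(C)O[CH2:1][C:5][Cl:9]>>C[Si](C)(C)O/[CH:1]=[CH:5]/[Cl:9]`? H1-C5 has to form and H1-C1 has to break. As drawn, from left to right, this step is a 1,2-shift of hydrogen in a singlet carbene. On the left, C5 is bonded to C1 and to the chlorine Cl9 alone, while C1 holds H1, a second hydrogen and the oxygen of the trimethylsilyloxy group. On the right, the former H1 is bonded to C5, and C1-C5 rises to a double bond.

All of that can be read off the drawing. An energy has to come from a calculation, and a sceptic asks what "the barrier" of this one saddle point means. Which kind of energy is meant, and counted from which structure? Which method supplies the figure, and how far does the figure move under another one? What does a surrounding continuum do to it? Each of these needs an answer before anybody quotes a figure.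

Start with the convention: the level is ωB97M-V/def2-TZVP//B3LYP-D3(BJ)/def2-SVP in the gas phase and the energies are given in electronic energy, unless something else is named; a barrier is counted from the reactant at its lowest located minimum. Under that convention the step has a barrier in electronic energy above the reactant at its lowest located minimum at ωB97M-V/def2-TZVP//B3LYP-D3(BJ)/def2-SVP in the gas phase that comes to 4.4 kcal/mol.

Does that figure belong to one method alone? What has to be known next is what other methods make of the same saddle point. Keeping the structures of the saddle point and of the minima on both sides as B3LYP-D3(BJ)/def2-SVP gave them, the barrier in electronic energy above the reactant at its lowest located minimum in the gas phase is 4.0 kcal/mol at B3LYP-D3(BJ)/def2-SVP, 3.2 kcal/mol at M06-2X/6-311+G(d,p), 3.5 kcal/mol at PBE0-D3(BJ)/def2-TZVP, 3.4 kcal/mol at ωB97X-D/def2-SVP and 4.4 kcal/mol at ωB97M-V/def2-TZVP. How far does each one stand from the method that supplied the geometries? For the first comparison, set against B3LYP-D3(BJ)/def2-SVP, M06-2X/6-311+G(d,p)//B3LYP-D3(BJ)/def2-SVP moves the barrier, counted from the reactant at its lowest located minimum, by 0.8 kcal/mol, which counts as about the same, both in electronic energy in the gas phase. Next, set against B3LYP-D3(BJ)/def2-SVP, PBE0-D3(BJ)/def2-TZVP//B3LYP-D3(BJ)/def2-SVP moves the barrier, counted from the reactant at its lowest located minimum, by 0.5 kcal/mol, which counts as about the same, both in electronic energy in the gas phase. In the same way, set against B3LYP-D3(BJ)/def2-SVP, ωB97X-D/def2-SVP//B3LYP-D3(BJ)/def2-SVP moves the barrier, counted from the reactant at its lowest located minimum, by 0.6 kcal/mol, which counts as about the same, both in electronic energy in the gas phase.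

The continuum is the last thing to check, with two solvents and two models of each. For the first solvent, going from the gas phase to a conductor-like polarizable continuum model of acetonitrile at B3LYP-D3(BJ)/def2-SVP, in electronic energy, moves the barrier, counted from the reactant at its lowest located minimum, by 1.0 kcal/mol, which counts as about the same. With its other model, going from the gas phase to the SMD (solvation model based on density) continuum model of acetonitrile at B3LYP-D3(BJ)/def2-SVP, in electronic energy, moves the barrier, counted from the reactant at its lowest located minimum, by 0.3 kcal/mol, which counts as about the same. Turning to the second solvent, going from the gas phase to a conductor-like polarizable continuum model of toluene at B3LYP-D3(BJ)/def2-SVP, in electronic energy, moves the barrier, counted from the reactant at its lowest located minimum, by 0.6 kcal/mol, which counts as about the same. With its other model, going from the gas phase to the SMD (solvation model based on density) continuum model of toluene at B3LYP-D3(BJ)/def2-SVP, in electronic energy, moves the barrier, counted from the reactant at its lowest located minimum, by 0.1 kcal/mol, which counts as about the same.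

One question remains: where does the step lead? The path ends with a -63.6 kcal/mol reaction energy in electronic energy between the minima at the two ends of the path at B3LYP-D3(BJ)/def2-SVP in the gas phase. The step shows a -59.1 kcal/mol reaction energy in electronic energy between the minima at the two ends of the path at ωB97M-V/def2-TZVP//B3LYP-D3(BJ)/def2-SVP in the gas phase.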